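`CC(=O)c1ccc(-[n:4]2[n:8][c:6](C)[o:9][c:7]2=O)cc1>>CC(=O)c1ccc([N-:4][N+:8]#[C:6]C)cc1.O=[C:7]=[O:9]`

`COC(=O)C[n:4]1[n:8][c:6](C)[o:9][c:7]1=O>>COC(=O)C[N-:4][N+:8]#[C:6]C.O=[C:7]=[O:9]`

The two reactions drawn here belong to one class: read from left to right, each is a loss of carbon dioxide from a 1,3,4-oxadiazol-2(3H)-one to a nitrile imine.

The single change between the two structures is the group on N4: a 4-acetylphenyl group in the 4-acetylphenyl member, a (methoxycarbonyl)methyl group in the (methoxycarbonyl)methyl member. Each reactant is a five-membered ring of two nitrogens, two carbons and one oxygen. Going around it, N4 is bonded to N8 and C7, N8 is bonded to C6, and O9 links C6 to C7. In both members, C6 carries a methyl group and C7 carries a carbonyl oxygen outside the ring. In the 4-acetylphenyl member, N4 is attached directly to a benzene ring, and the acetyl group stands para to that attachment. In the (methoxycarbonyl)methyl member, N4 is attached to a methylene carbon, which carries the methyl ester group.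

For both members, two ring bonds break, C6-O9 and N4-C7, and the ring opens into two fragments. C7-O9 rises to a double bond, and with the carbonyl oxygen on C7 this fragment is carbon dioxide. C6-N8 becomes a triple bond, with the methyl group still on C6. The second product is the nitrile imine, a chain of C6, N8 and N4 with a formal positive charge on N8 and a formal negative charge on N4. The changed group sits on a reacting atom: N4 is one end of the breaking bond N4-C7, and the group stays on N4 in the nitrile imine.

Gaps of 1.0 kcal/mol or less are left uncalled; the numbers compared are electronic energies in the gas phase; the zero of both barriers is the reactant at its lowest located minimum; both levels are asked on one set of geometries, optimised at B3LYP-D3(BJ)/def2-SVP.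

At B3LYP-D3(BJ)/def2-SVP, the 4-acetylphenyl member has a barrier of 53.3 kcal/mol and the (methoxycarbonyl)methyl member one of 53.3 kcal/mol, alike to the tenth and so too close to call.

At ωB97M-V/def2-TZVP the calculation gives 59.0 kcal/mol for the 4-acetylphenyl member and 57.8 kcal/mol for the (methoxycarbonyl)methyl member; between the two lies a gap of 1.2 kcal/mol, the (methoxycarbonyl)methyl member being the lower.

With the change of level the 4-acetylphenyl member's barrier moves by +5.7 kcal/mol and the (methoxycarbonyl)methyl member's by +4.5 kcal/mol: the gap (the (methoxycarbonyl)methyl member's barrier less the 4-acetylphenyl member's) goes from 0.0 kcal/mol to -1.2 kcal/mol and so moves by 1.2 kcal/mol.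

Across 86 counted pairs of 41 reactions in this class, a gap moves by 0.1 kcal/mol in the median where a barrier moves by 5.6 kcal/mol (sizes alone), and by 0.8 kcal/mol or less in eight pairs of ten; among the 29 pairs with a called gap at B3LYP-D3(BJ)/def2-SVP the order is the same at ωB97M-V/def2-TZVP for 28, the other way round for none and too close to call for 1; this pair is among those counted.

Should a further pair of this class come up, carry the gap over from B3LYP-D3(BJ)/def2-SVP to ωB97M-V/def2-TZVP unchanged and allow 0.8 kcal/mol, which covers eight cases of ten; a single barrier is another matter: its median move, 5.6 kcal/mol, is at least twice the gap's, 0.1 kcal/mol; none of these numbers says how accurate either level is.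

This pair's gap moves by 1.2 kcal/mol, beyond the 0.8 kcal/mol that eight of ten keep; the order of the two is too close to call at B3LYP-D3(BJ)/def2-SVP and called at ωB97M-V/def2-TZVP, with the (methoxycarbonyl)methyl member the lower.

How often such an estimate holds was counted on some computed cases of the class; for further cases it may hold less often.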